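Study note on one step, the reaction as drawn: `[BH3-:7][NH3+:9].Clc1ccccc1[C:1](C1CC1)=[O:5]>>[BH2:7][NH2:9].Clc1ccccc1[C@@H:1](C1CC1)[OH:5]`.

H9-O5 and H7-C1 are the two bonds to make; H9-N9 and B7-H7 are the two to break. C1-O5 drops to a single bond. On the left stand the amine borane `[BH3-][NH3+]` and the ketone `O=C(c1ccccc1Cl)C1CC1`. On the right stand `BN` and the alcohol `O[C@@H](c1ccccc1Cl)C1CC1`. As drawn, from left to right, this step is a transfer of two hydrogens from an amine borane to a carbonyl group.

Now the atoms, one molecule at a time. In the amine borane, B7 and N9 are joined to each other, with a formal minus charge on B7 and a formal plus charge on N9. B7 carries three hydrogens, H7 among them, and N9 carries three, H9 among them. One hydrogen leaves each end of this unit: H7 from boron, H9 from nitrogen. B7 and N9 stay joined in `BN`, which is drawn with two hydrogens on each of them and with no formal charges.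

The ketone has two rings: a three-membered cyclopropyl ring and a six-membered benzene ring that bears a chlorine. C1 is the carbonyl carbon and O5 is its oxygen. The cyclopropyl ring and the benzene ring are both attached directly to C1, by one ring carbon each. The chlorine stands on the ring carbon adjacent to the one attached to C1, so C1 bears a chlorophenyl group. On the left, O5 is bonded to C1 alone.

The hydrogen from boron ends on carbon and the hydrogen from nitrogen ends on oxygen: H7 goes from B7 to C1, and H9 goes from N9 to O5. On the right, C1 carries four different groups: the former H7, O5, the cyclopropyl ring and the chlorophenyl group. It is drawn with one definite configuration. O5 is now a hydroxyl oxygen carrying the former H9. The chlorine and both rings appear unchanged on the right.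

A path runs from the saddle point down to both ends, and the thing to pin down is how far the four forming and breaking bonds have come at that saddle point.

Counted from the complex of the two partners, the energies are electronic, at B3LYP-D3(BJ)/def2-SVP in the gas phase; how far a bond has come is measured by the share made of its change in Wiberg bond order from end to end of the path. 12.9 kcal/mol is the barrier, -12.6 kcal/mol the reaction energy. The saddle point has H9-O5 at 1.37 Å (bond order 0.29), H7-C1 at 1.42 Å (bond order 0.39), H9-N9 at 1.14 Å (bond order 0.61) and B7-H7 at 1.35 Å (bond order 0.53). At the saddle point the four forming and breaking bonds have come 36% of their way on the mean; its class, 97 steps computed alike, has a median of 38%, with eight of ten from 35% to 41%: this step lies at the lower edge of that span, within a point of its end. Up to a reaction energy of -15.3 kcal/mol, their median, these steps make up the more downhill half, with saddle points at a median of 38%; the other half at 39%: within a point of each other: in this class the two halves do not part; this step is of the less downhill half. Its class beside two others computed alike, in the order of their median reaction energies; each gives that median and the median of how far the bonds have come at the saddle points: a 1,3-dipolar cycloaddition of an azomethine imine to an alkene, 120 steps: -37.5 kcal/mol, 31%; this step's class, 97 steps: -15.3 kcal/mol, 38%; a retro-hetero-Diels-Alder loss of carbon dioxide from a 3,6-dihydro-2-pyranone to a diene, 409 steps: -0.4 kcal/mol, 53%. Within 3 points of the median of this step's class: there lie eight of ten or more of its steps, and so much a next step of the class has to allow for.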